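`C[S:8]Cc1cccc(Cl)c1.CO[CH2:6][Br:2]`

Start with what sits on the reacting atoms. C6 is a methylene carbon that holds a bromine and the oxygen of a methoxy group. S8 is a sulfur with two carbon groups on it, a methyl group and a benzyl group, and the benzyl ring has a chlorine on it. Both molecules are neutral as drawn. The reaction as drawn is `C[S:8]Cc1cccc(Cl)c1.CO[CH2:6][Br:2]>>CO[CH2:6][S@@+:8](C)Cc1cccc(Cl)c1.[Br-:2]`. As drawn, from left to right, this step is a bimolecular alkylation of a sulfide by an alkyl halide to a sulfonium salt. The S8-C6 bond forms, the C6-Br2 bond breaks, and the two neutral molecules end up as a sulfonium cation and a bromide anion.

The forecaster reasoned that the groups on C6 would matter most. It reasoned that the oxygen would lend a lone pair to C6 as the bromine departs. The forecaster pictured a cation-like transition state with positive charge shared with the oxygen. Bromide should leave easily. The soft sulfur should suit an alkyl carbon, and the forecaster judged that the ring chlorine would be too remote to do much. The forecaster expected a barrier below that of a simple primary alkyl bromide.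

The forecaster thought that two neutrals turning into two ions would cost energy in a vacuum. It reasoned that the polar surroundings would stabilise both ions strongly. A carbon-sulfur bond in place of a carbon-bromine bond should be a favourable exchange. The oxygen should also give the cation some stabilization. The forecaster concluded that the step would end downhill.

How high is the climb before any vibrations come in? Unless something else is named, an energy here is an electronic energy at ωB97M-V/def2-TZVP on geometries from B3LYP-D3(BJ)/ma-def2-SVP (with p functions on hydrogen) in a conductor-like polarizable continuum model of acetonitrile, and a barrier is counted from the separated molecules; the geometries were optimised in that medium too. The calculation finds a barrier in electronic energy above the separated molecules at ωB97M-V/def2-TZVP//B3LYP-D3(BJ)/ma-def2-SVP (with p functions on hydrogen) in a conductor-like polarizable continuum model of acetonitrile that comes to 6.8 kcal/mol. The blind forecast of 9.0 kcal/mol for the barrier in electronic energy above the separated molecules at ωB97M-V/def2-TZVP//B3LYP-D3(BJ)/ma-def2-SVP (with p functions on hydrogen) in a conductor-like polarizable continuum model of acetonitrile came out 2.2 kcal/mol too high.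

Now the vibrations enter, one kind of energy at a time. Next in line stands a barrier in electronic energy with zero-point energy above the separated molecules at ωB97M-V/def2-TZVP//B3LYP-D3(BJ)/ma-def2-SVP (with p functions on hydrogen) in a conductor-like polarizable continuum model of acetonitrile that comes to 7.0 kcal/mol. Enthalpy gives a barrier in enthalpy above the separated molecules at ωB97M-V/def2-TZVP//B3LYP-D3(BJ)/ma-def2-SVP (with p functions on hydrogen) in a conductor-like polarizable continuum model of acetonitrile that comes to 7.5 kcal/mol. Free energy gives a barrier in free energy (harmonic, 1 atm) above the separated molecules at ωB97M-V/def2-TZVP//B3LYP-D3(BJ)/ma-def2-SVP (with p functions on hydrogen) in a conductor-like polarizable continuum model of acetonitrile that comes to 17.7 kcal/mol.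

Free energy also depends on how the soft vibrations are handled. The treatment of low modes after Grimme gives each vibration an entropy between that of a harmonic oscillator and that of a free rotor, the softer the vibration the closer to the rotor, while zero-point energy and enthalpy stay harmonic. That treatment yields a barrier in free energy (low modes after Grimme, 1 atm) above the separated molecules at ωB97M-V/def2-TZVP//B3LYP-D3(BJ)/ma-def2-SVP (with p functions on hydrogen) in a conductor-like polarizable continuum model of acetonitrile that comes to 19.7 kcal/mol.

The standard state is the last thing on the list. The harmonic route then has a barrier in free energy (harmonic, 1 M) above the separated molecules at ωB97M-V/def2-TZVP//B3LYP-D3(BJ)/ma-def2-SVP (with p functions on hydrogen) in a conductor-like polarizable continuum model of acetonitrile that comes to 15.8 kcal/mol. The route with low modes has a barrier in free energy (low modes after Grimme, 1 M) above the separated molecules at ωB97M-V/def2-TZVP//B3LYP-D3(BJ)/ma-def2-SVP (with p functions on hydrogen) in a conductor-like polarizable continuum model of acetonitrile that comes to 17.9 kcal/mol.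

So far every barrier has stood on the separated molecules. A second starting point is the complex that the two partners form. From that complex the calculation has a barrier in electronic energy above the complex of the two partners at ωB97M-V/def2-TZVP//B3LYP-D3(BJ)/ma-def2-SVP (with p functions on hydrogen) in a conductor-like polarizable continuum model of acetonitrile that comes to 11.8 kcal/mol. Free energy from there comes as a barrier in free energy (harmonic, 1 atm) above the complex of the two partners at ωB97M-V/def2-TZVP//B3LYP-D3(BJ)/ma-def2-SVP (with p functions on hydrogen) in a conductor-like polarizable continuum model of acetonitrile that comes to 12.2 kcal/mol.

How far apart do the two starting points lie? Counted from the complex of the two partners the barrier in electronic energy at B3LYP-D3(BJ)/ma-def2-SVP (with p functions on hydrogen) in a conductor-like polarizable continuum model of acetonitrile is 5.7 kcal/mol higher than counted from the separated molecules. One caution: in a basis of this size each partner borrows the other's basis functions once the two are close, which lowers the complex and the transition state by a few kcal/mol against the separated molecules (basis-set superposition).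

That leaves the place where the step leads. The path closes with a reaction energy of -3.5 kcal/mol in electronic energy between the minima at the two ends of the path at ωB97M-V/def2-TZVP//B3LYP-D3(BJ)/ma-def2-SVP (with p functions on hydrogen) in a conductor-like polarizable continuum model of acetonitrile. A second figure is a reaction energy of -3.2 kcal/mol in electronic energy between the minima at the two ends of the path at B3LYP-D3(BJ)/ma-def2-SVP (with p functions on hydrogen) in a conductor-like polarizable continuum model of acetonitrile. A third figure is a reaction energy of -2.0 kcal/mol in electronic energy between the separate, relaxed molecules of the two sides at ωB97M-V/def2-TZVP//B3LYP-D3(BJ)/ma-def2-SVP (with p functions on hydrogen) in a conductor-like polarizable continuum model of acetonitrile. The blind forecast of -5.0 kcal/mol for the reaction energy in electronic energy between the separate, relaxed molecules of the two sides at ωB97M-V/def2-TZVP//B3LYP-D3(BJ)/ma-def2-SVP (with p functions on hydrogen) in a conductor-like polarizable continuum model of acetonitrile came out 3.0 kcal/mol too low.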